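`FC(F)(F)OC[C@@:8]1([Cl:6])[N:4]=[N:9]1>>FC(F)(F)OC[C:8][Cl:6].[N:4]#[N:9]`

`CCOC(=O)C[C@@:8]1([Cl:6])[N:4]=[N:9]1>>CCOC(=O)C[C:8][Cl:6].[N:4]#[N:9]`

Each of the two reactions drawn here, read from left to right, is a loss of dinitrogen from a diazirine to a carbene.

The single change between the two structures is one group on the side chain: the trifluoromethoxy member carries a trifluoromethoxy group at the place where the ethoxycarbonyl member carries an ethoxycarbonyl group. Each reactant contains a three-membered diazirine ring made of one carbon and two nitrogen atoms. In the drawing, C8 is the ring carbon, and N4 and N9 are joined by a double bond. Outside the ring, C8 bears the chlorine atom Cl6 and a methylene carbon. In both reactions the bonds C8-N4 and C8-N9 break, and the ring opens. N4-N9, drawn double in the ring, is drawn triple in the product. The changed group is bonded to the methylene carbon, one atom away from C8, and it stands on no reacting atom. Its attached atom is an oxygen in the trifluoromethoxy member and a carbonyl carbon in the ethoxycarbonyl member. Each reaction has two products: dinitrogen, made of N4 and N9, and a carbene whose centre C8 has Cl6 and the methylene carbon as its two neighbours.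

The kind of energy and the medium stay the same throughout: electronic energy, in the gas phase; a barrier means, for both members, the height above the reactant at its lowest located minimum; no lower barrier is named where the two lie within 1.0 kcal/mol; both levels are asked on one set of geometries, optimised at B3LYP-D3(BJ)/def2-SVP.

The barriers at B3LYP-D3(BJ)/def2-SVP are 31.8 kcal/mol for the trifluoromethoxy member and 34.4 kcal/mol for the ethoxycarbonyl member; the gap is 2.6 kcal/mol, and the lower barrier is the trifluoromethoxy member's.

At ωB97M-V/def2-TZVP the calculation gives 31.4 kcal/mol for the trifluoromethoxy member and 35.4 kcal/mol for the ethoxycarbonyl member; between the two lies a gap of 4.0 kcal/mol, the trifluoromethoxy member being the lower.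

The barriers move by -0.4 kcal/mol for the trifluoromethoxy member and by +1.0 kcal/mol for the ethoxycarbonyl member between B3LYP-D3(BJ)/def2-SVP and ωB97M-V/def2-TZVP; the ethoxycarbonyl member's barrier less the trifluoromethoxy member's makes a gap of +2.6 kcal/mol before the change and of +4.0 kcal/mol after, a move of 1.4 kcal/mol.

Taking the counted pairs of the class together, 102 pairs of 78 reactions, 0.6 kcal/mol is the median size of a barrier's move and 0.6 kcal/mol that of a gap's; eight of ten gaps move by 1.2 kcal/mol or less; where the gap is called at B3LYP-D3(BJ)/def2-SVP, in 60 pairs, the order holds at ωB97M-V/def2-TZVP in 58, turns in none and is too close to call in 2; this pair is one of those counted.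

When a further pair of the class is taken up, the gap at ωB97M-V/def2-TZVP is usually found within 1.2 kcal/mol of the gap at B3LYP-D3(BJ)/def2-SVP; a single barrier moves no further here than a gap: 0.6 kcal/mol in the median against 0.6 kcal/mol; these numbers leave aside how near either level comes to the truth.

This pair's own move of the gap, 1.4 kcal/mol, lies beyond the 1.2 kcal/mol of eight in ten; the order of the two holds, with the trifluoromethoxy member the lower at B3LYP-D3(BJ)/def2-SVP as at ωB97M-V/def2-TZVP.

How often such an estimate holds was counted on some computed cases of the class; for further cases it may hold less often.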